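Question: in the step `N#CC[C:4](=[CH2:5])[N-:1][N+:8]#[C:3]c1ccccc1>>N#CC[C:4]1=[N:1][N:8]=[C:3](c2ccccc2)[CH2:5]1`, what is each molecule, and which bonds between labelled atoms are new or gone?

The step drawn here, read from left to right, is a 1,5-electrocyclisation of an N-vinyl nitrile imine.

A phenyl group sits on C3, and a cyanomethyl group sits on C4, its cyano group one carbon away from that atom. C5 is a bare methylene end, doubly bonded to C4. The reactant is an open-chain molecule, neutral overall: N1 bears a formal negative charge, N8 bears a formal positive charge, and C3 is triply bonded to N8. C3, N8, N1, C4 and C5 stand in one unbranched row, with C3 and C5 at its ends.

The product is a neutral isomer of the reactant: a five-membered ring with two nitrogen atoms side by side in it and with no formal charges. The new bond is C3-C5, and it closes the ring. No pair of bonded atoms comes apart, though drawn bond orders change. N1-C4 rises to a double bond. C4-C5 drops to a single bond. C3-N8, triple on the reactant side, is double on the product side. C5 ends as a ring methylene, bonded to both carbons that bear the substituents.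

Each reaction energy is the difference between the reactant and the product, each at its lowest located minimum: what the product side has, less what the reactant side has; throughout this class one molecule becomes another; energies, geometries and harmonic frequencies alike come from B3LYP-D3(BJ)/def2-SVP, gas phase. A correction of +1.5 kcal/mol leads from this step's reaction energy of -37.7 kcal/mol in electronic energy to -36.2 kcal/mol with zero-point energy. The correction is a change in zero-point energy, the energy that every vibration keeps even at absolute zero: as many molecules leave as entered, and what changes is how stiff the vibrations are. Over all 14,077 computed steps in which one molecule becomes another, whatever their class, none larger than 26 non-hydrogen atoms, the median of the corrections is 0.0 kcal/mol and four in five fall between -0.9 kcal/mol and +1.8 kcal/mol; for any such step of a class not counted here the electronic reaction energy stands as the estimate; margin 1.8 kcal/mol. The 133 steps counted for this class have their median correction at +1.5 kcal/mol, and four in five of the corrections lie between +1.2 kcal/mol and +1.7 kcal/mol; the step told here stands inside that range. The finer rule puts the reaction energy with zero-point energy of a further step of the class at its electronic reaction energy plus 1.5 kcal/mol, margin 0.3 kcal/mol, as far as that range reaches from the median; the margins told here describe the correction's spread, not the reaction energy's accuracy. Here the rule by the count of molecules leaves -37.7 kcal/mol as it stands, and the calculation gives -36.2 kcal/mol: a gap of 1.5 kcal/mol, inside that rule's margin of 1.8 kcal/mol. With the class's median, -37.7 kcal/mol plus 1.5 kcal/mol, the estimate for this step, -36.2 kcal/mol, meets the computed value to the tenth; the nearer estimate is the class's. With the geometries unchanged, a better level, ωB97M-V/def2-TZVP, gives this step an electronic reaction energy of -48.6 kcal/mol.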